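The bonds to be made and broken can be read off `[H]/[N:6]=[C:5](\C)CC.N[CH:7]([OH:9])[CH3:8]>>N[CH:7]=[O:9].CC[C:5](C)([NH2:6])[CH3:8]`: C8-C5 and H9-N6 form, C7-C8 and O9-H9 break. C7-O9 rises to a double bond, and C5-N6 drops to a single bond.

Where do the atoms go? The methyl carbon C8 starts on C7, the carbon that also bears the amino group and the oxygen O9, and it ends on C5, the carbon that bears a methyl group and an ethyl group as drawn. H9 starts on O9 and ends on N6. What remains of `[CH3:8][CH:7](N)[OH:9]` is `N[CH:7]=[O:9]`, and `[H]/N=C(\C)CC` takes up the methyl group and H9 and becomes `CCC(C)(C)N`.

Which atoms make up the reacting core? They are C5, N6, H9, O9, C7 and C8, and at the saddle point the reacting atoms form a ring of six atoms. The saddle point and the minima on both sides were optimised at B3LYP-D3(BJ)/def2-SVP in the gas phase. Every other level here is a single point on those geometries.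

How far does the barrier of this one saddle point differ from one level to the next, with every structure left as it is? Unless something else is named, an energy here is an electronic energy at B3LYP-D3(BJ)/def2-SVP in the gas phase, and a barrier is counted from the separated molecules.

Start with the dispersion term: at B3LYP-D3(BJ)/def2-SVP, in electronic energy, the D3(BJ) dispersion term lowers the barrier, counted from the separated molecules, by 8.2 kcal/mol. And the next level? Set against B3LYP-D3(BJ)/def2-SVP, M06-2X/def2-TZVP//B3LYP-D3(BJ)/def2-SVP raises the barrier, counted from the separated molecules, by 11.7 kcal/mol, both in electronic energy in the gas phase. For the last level, set against B3LYP-D3(BJ)/def2-SVP, ωB97M-V/def2-TZVP//B3LYP-D3(BJ)/def2-SVP raises the barrier, counted from the separated molecules, by 11.7 kcal/mol, both in electronic energy in the gas phase.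

With the shifts settled, how high does the saddle point stand above the separated molecules at each level? In the calculation, keeping the structures of the saddle point and of the minima on both sides as B3LYP-D3(BJ)/def2-SVP gave them, the barrier in electronic energy above the separated molecules in the gas phase is 49.9 kcal/mol at B3LYP-D3(BJ)/def2-SVP, 58.0 kcal/mol at B3LYP/def2-SVP, 61.6 kcal/mol at M06-2X/def2-TZVP and 61.5 kcal/mol at ωB97M-V/def2-TZVP.

What remains open is the energy between the two sides of the reaction, taken in the same order of levels. What does the step come to when the relaxed molecules alone are set against each other? The geometry's own level assigns it a -18.4 kcal/mol reaction energy in electronic energy between the separate, relaxed molecules of the two sides at B3LYP-D3(BJ)/def2-SVP in the gas phase. Next stands a -16.4 kcal/mol reaction energy in electronic energy between the separate, relaxed molecules of the two sides at B3LYP/def2-SVP//B3LYP-D3(BJ)/def2-SVP in the gas phase. The two remaining levels give a -15.4 kcal/mol reaction energy in electronic energy between the separate, relaxed molecules of the two sides at M06-2X/def2-TZVP//B3LYP-D3(BJ)/def2-SVP in the gas phase and a -16.4 kcal/mol reaction energy in electronic energy between the separate, relaxed molecules of the two sides at ωB97M-V/def2-TZVP//B3LYP-D3(BJ)/def2-SVP in the gas phase.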